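On the reacting atoms of `[CH2:3]=[NH+:4][CH2-:6].N#CC[C:8]#[CH:5]>>N#CC[C:8]1=[CH:5][CH2:3][NH:4][CH2:6]1`, C3, C5 and C6 bear hydrogen alone beyond their reacting partners, while C8 bears a methylene group that carries the cyano group. The step drawn here, read from left to right, is a 1,3-dipolar cycloaddition of an azomethine ylide to an alkyne.

In the ylide `[CH2:3]=[NH+:4][CH2-:6]`, C3 is a methylene end doubly bonded to N4, which bears a hydrogen and the formal positive charge; C6, the other methylene end, is singly bonded to N4 and bears the formal negative charge. The alkyne `[CH:5]#[C:8]CC#N` has its triple bond between C5 and C8, with C5 as the terminal carbon. The product `N#CC[C:8]1=[CH:5][CH2:3][NH:4][CH2:6]1` is a neutral five-membered ring of four carbons and one nitrogen, with one double bond in the ring and an amine nitrogen. The new bonds are C3-C5 and C6-C8. C3-N4 drops to a single bond, and C5-C8 drops to a double bond. The formal charges at N4 and C6 are gone on the product side.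

Each reaction energy is taken between the separate, relaxed molecules of the two sides; one set of geometries, optimised at B3LYP-D3(BJ)/def2-SVP, serves both levels; electronic energies in the gas phase are used throughout. The reaction energy of this step is -87.2 kcal/mol at M06-2X/def2-TZVP, -91.2 kcal/mol at ωB97M-V/def2-TZVP; that is a shift of -4.0 kcal/mol. In this class, with 482 steps counted, the median shift is -5.5 kcal/mol and eight of ten fall between -6.7 kcal/mol and -4.3 kcal/mol; this step, one of those counted, lies over that span. On a further step of the class, the estimate of the reaction energy at ωB97M-V/def2-TZVP is the value at M06-2X/def2-TZVP less 5.5 kcal/mol, with a margin of 1.2 kcal/mol, that span's farthest reach from its median; what the margin covers is the shift's spread among the counted steps, not the error of either level. For this step the rule yields -87.2 kcal/mol less 5.5 kcal/mol, that is -92.7 kcal/mol; the value computed at ωB97M-V/def2-TZVP is -91.2 kcal/mol, a gap of 1.5 kcal/mol, outside the margin.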